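Read the two drawings first. Both members start from the same nitrone, `C=CC[N+:5](=[CH2:7])[O-:9]`, with an allyl group on N5, a bare methylene end at C7 and the oxygen end at O9. Its partner is an alkene, and the alkene is where the two members part: `C/[CH:6]=[CH:8]/C` in the methyl member and `C/[CH:8]=[CH:6]/[N+](=O)[O-]` in the nitro member. C8 carries a methyl group in both. The group that varies stands on C6, itself a reacting atom. Two new bonds, C7-C6 and O9-C8, form in the same step, and a ring of five atoms closes.

From these structures the forecaster reasoned that the plain alkene of the methyl member would be a poor energetic match for the nitrone. It expected the nitro group to lower the accepting orbital of the alkene and polarise its double bond. The forecaster argued that charge transfer from the nitrone should then lower the barrier markedly. The forecaster expected the nitro member to have the lower barrier, and it guessed a size for the gap.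

Unless something else is named, an energy here is an electronic energy at ωB97M-V/def2-TZVP on geometries from B3LYP-D3(BJ)/def2-SVP in the gas phase, and a barrier is counted from the separated molecules. As to the direction of the effect, the blind forecast that the nitro member would have the lower barrier holds: the barrier in electronic energy above the separated molecules at ωB97M-V/def2-TZVP//B3LYP-D3(BJ)/def2-SVP in the gas phase for the methyl member, 13.2 kcal/mol, is higher than that for the nitro member, 2.8 kcal/mol. The blind forecast of 6.0 kcal/mol for the gap by which the nitro member would lie below the other, both barriers taken in electronic energy above the separated molecules at ωB97M-V/def2-TZVP//B3LYP-D3(BJ)/def2-SVP in the gas phase, came out 4.4 kcal/mol too small. In the calculation, the barrier in electronic energy above the separated molecules at ωB97M-V/def2-TZVP//B3LYP-D3(BJ)/def2-SVP in the gas phase of the nitro member lies 10.4 kcal/mol below that of the methyl member. Beside this stands a second pair of figures, and the barrier in electronic energy above the separated molecules at B3LYP-D3(BJ)/def2-SVP in the gas phase for the methyl member, 8.0 kcal/mol, is higher than that for the nitro member, -3.0 kcal/mol. Both members end in a closed ring of five atoms, and the reaction energy in electronic energy between the separate, relaxed molecules of the two sides at ωB97M-V/def2-TZVP//B3LYP-D3(BJ)/def2-SVP in the gas phase for the nitro member, -37.6 kcal/mol, is lower than that for the methyl member, -35.6 kcal/mol.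

Now to the two transition states. Charges are IAO charges and bond orders are Wiberg bond orders in the IAO basis, at B3LYP-D3(BJ)/def2-SVP. The varied group stands on C6. The place to look next is that atom and the progress of the two new bonds. The two members are about the same in the mean share of their change in bond order that the two forming bonds have made, the charge on C6 and the synchronicity, all at the transition state. C7 is the other end of C7-C6, the bond that C6 is making. At that end, the charge on C7 at the transition state of the nitro member, -0.16 e, is more positive than that at the transition state of the methyl member, -0.19 e. The second new bond is O9-C8, and its carbon end sits next to the varied carbon. At its oxygen end, the charge on O9 at the transition state of the methyl member, -0.46 e, is more negative than that at the transition state of the nitro member, -0.41 e. At its carbon end, the charge on C8 at the transition state of the methyl member, -0.07 e, is more negative than that at the transition state of the nitro member, -0.01 e.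

Which of these charges goes along with the barrier in this pair?

In this pair the lower barrier in electronic energy above the separated molecules at ωB97M-V/def2-TZVP//B3LYP-D3(BJ)/def2-SVP in the gas phase goes with the less negative charge on C8 at the transition state.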